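`C/[CH:7]=[N+:2](/C)[O-:6].CO[C:9](C)=[CH2:3]>>CO[C@@:9]1(C)[O:6][N:2](C)[C@H:7](C)[CH2:3]1`

`C/[CH:7]=[N+:2](/C)[O-:6].C[C:9](C(F)(F)F)=[CH2:3]>>C[C@H:7]1[N:2](C)[O:6][C@:9](C)(C(F)(F)F)[CH2:3]1`

Taken from left to right as drawn, each of the two reactions is a 1,3-dipolar cycloaddition of a nitrone to an alkene.

The methoxy member, drawn first, and the trifluoromethyl member, drawn second, share one nitrone on the left-hand side. In this molecule, C7 and N2 are joined by a double bond, each carries a methyl group, and O6 is bonded to N2; N2 bears a positive formal charge and O6 a negative one. Beside the nitrone stands an alkene with a double bond between C3, a methylene end, and C9, which carries a methyl group and the group that varies. The right-hand side of each reaction is a single molecule with a ring of five atoms, running C9, O6, N2, C7, C3 and back to C9. Two bonds form: C7-C3 and O6-C9. C7-N2 drops to a single bond, C3-C9 drops to a single bond, and the formal charges on N2 and O6 are gone. The one group changed is on C9: a methoxy group, joined through its oxygen, in the methoxy member, and a trifluoromethyl group, joined through its carbon, in the trifluoromethyl member. On both sides of each reaction, this group sits directly on C9, an atom whose bonds change.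

Reaction energies are ranked with their signs, the more negative being the lower, and not ranked at 1.0 kcal/mol or less apart; both reaction energies are defined alike: the difference between the separate, relaxed molecules of the two sides, with the left-hand side subtracted; only the level changes; the reaction energies stay electronic and in the gas phase; the structures of reactants and products were optimised once, at B3LYP-D3(BJ)/def2-SVP, and both levels use them.

The methoxy member has a reaction energy of -31.5 kcal/mol at B3LYP-D3(BJ)/def2-SVP, the trifluoromethyl member one of -30.0 kcal/mol; the two differ by 1.5 kcal/mol, with the methoxy member the lower.

Taken at ωB97M-V/def2-TZVP, the reaction energy is -35.0 kcal/mol in the methoxy member's case and -32.9 kcal/mol in the trifluoromethyl member's: a difference of 2.1 kcal/mol, and the methoxy member lies lower.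

Subtracting the methoxy member's reaction energy from the trifluoromethyl member's gives the energy of a formal exchange: the trifluoromethyl member's reaction forwards, the methoxy member's backwards.

Between B3LYP-D3(BJ)/def2-SVP and ωB97M-V/def2-TZVP the shifts in reaction energy are -3.5 kcal/mol for the methoxy member, -2.9 kcal/mol for the trifluoromethyl member; the difference reads +1.5 kcal/mol at B3LYP-D3(BJ)/def2-SVP and +2.1 kcal/mol at ωB97M-V/def2-TZVP and so changes by 0.6 kcal/mol.

Within the class (534 counted pairs from 643 reactions), this change of level shifts a reaction energy by 3.7 kcal/mol and the difference within a pair by 0.8 kcal/mol, median sizes; in eight pairs out of ten the difference changes by at most 1.6 kcal/mol; a lower member can be named at B3LYP-D3(BJ)/def2-SVP in 385 pairs: at ωB97M-V/def2-TZVP the same member is lower in 341, the other in 1, and the call is too close in 43; this pair was itself counted for the class.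

Given a further pair from this class, the difference at B3LYP-D3(BJ)/def2-SVP is kept as the estimate at ωB97M-V/def2-TZVP, with 1.6 kcal/mol either way covering eight cases out of ten; the lower member stays the lower in 341 of 385 pairs that can be ranked; single reaction energies are shifted at least twice as much, 3.7 kcal/mol against 0.8 kcal/mol in the median; the accuracy of either level is not what these counts test.

The rule, applied to this pair, misses by 0.6 kcal/mol, within the 1.6 kcal/mol allowed; the methoxy member stays the lower member, at B3LYP-D3(BJ)/def2-SVP and at ωB97M-V/def2-TZVP.

How often such an estimate holds was counted on some computed cases of the class; for further cases it may hold less often.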